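Which bonds have to be made and broken in `CC(C)C[C:3]#[N+:4][CH-:8][CH:10]=[C:9](C)[CH3:1]>>CC(C)C/[CH:3]=[N:4]/[CH:8]=[CH:10]\[C:9](C)=[CH2:1]`? H1-C3 has to form and H1-C1 has to break, and H1 passes from carbon to carbon.

As drawn, from left to right, this step is a [1,6] shift of hydrogen from a methyl group, cis to the dipole on the far carbon of the vinyl group, to the nitrile carbon of a C-vinyl nitrile ylide, giving a 2-azatriene.

What is the starting molecule? It is an open chain with no ring. C3 bears an isobutyl group and a triple bond to the nitrogen N4, which carries the formal positive charge. C8, joined to N4, bears one hydrogen and the formal negative charge. C10 bears one hydrogen and a double bond to C9. C9 bears a methyl group and also C1, the methyl group that holds H1.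

What is new in the product? It has no formal charges. C3 bears the former H1 beside the isobutyl group, and a double bond to N4. C1 is a methylene end. C1-C9 rises to a double bond, C10-C8 rises to a double bond, and C9-C10 drops to a single bond. As drawn, N4 and C9 stand cis across C10-C8.

Both barriers are electronic energies in the gas phase, counted from the reactant at its lowest located minimum, on geometries from B3LYP-D3(BJ)/def2-SVP.

The barrier of this step: 15.8 kcal/mol at M06-2X/def2-TZVP; 14.7 kcal/mol at ωB97M-V/def2-TZVP; the move, -1.1 kcal/mol.

Computed alike, 166 steps of its class show a median move of -1.0 kcal/mol; eight of ten are found in the span from -1.5 kcal/mol to -0.7 kcal/mol: this step lies inside that span.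

What carries over to a next step computed alike is the barrier at M06-2X/def2-TZVP plus the class's median, with an allowance of 0.5 kcal/mol, as an estimate of the barrier at ωB97M-V/def2-TZVP: no fewer than eight of ten counted steps lay within the allowance.

The bare distance between this step's two barriers is 1.1 kcal/mol; the sum with the median is 14.8 kcal/mol, 0.1 kcal/mol the distance left: within the allowance.

The 166 steps counted do not include this step.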